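Question: for the ring-forming addition `CO/[CH:1]=[CH:9]/[CH:4]=[CH:6]/C.O=C[CH:2]=[CH2:8]>>CO[C@@H:1]1[CH:9]=[CH:4][C@H:6](C)[CH2:8][C@@H:2]1C=O`, what does each available level give for the barrier and the reaction energy when the structures are kept as optimised at the geometry's own level?

Answer. The diene `C/[CH:6]=[CH:4]/[CH:9]=[CH:1]/OC` carries a methoxy group on C1 and a methyl group on C6; C9 and C4 between them bear only hydrogen. In the alkene partner `[CH2:8]=[CH:2]C=O`, the aldehyde group sits on C2, and C8 is an unsubstituted methylene end. The product `CO[C@@H:1]1[CH:9]=[CH:4][C@H:6](C)[CH2:8][C@@H:2]1C=O` is a six-membered carbocycle in which the methoxy carbon and the aldehyde-bearing carbon are neighbours. Reading the drawn structures, C6-C8 forms and C1-C2 forms. C4-C9 rises to a double bond. C6-C4 drops to a single bond, C9-C1 drops to a single bond, and C8-C2 drops to a single bond. At the saddle point the reacting atoms form a ring of six atoms, the diene is s-cis, and the approach is endo.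

How high is the barrier at each level, and what is the energy of reaction? A convention is needed before any energy: barriers are counted from the separated molecules; unless something else is named they are given in electronic energy, in the gas phase, at B3LYP-D3(BJ)/def2-SVP. At the geometry's own level the calculation finds a barrier of 8.0 kcal/mol in electronic energy above the separated molecules at B3LYP-D3(BJ)/def2-SVP in the gas phase. The ring closure comes with a -36.9 kcal/mol reaction energy in electronic energy between the separate, relaxed molecules of the two sides at B3LYP-D3(BJ)/def2-SVP in the gas phase.

Next comes the other level that keeps the same basis set, as a single point on each of those structures. It yields a barrier of 6.2 kcal/mol in electronic energy above the separated molecules at PBE0-D3(BJ)/def2-SVP//B3LYP-D3(BJ)/def2-SVP in the gas phase. As for the shift, going from B3LYP-D3(BJ)/def2-SVP to PBE0-D3(BJ)/def2-SVP//B3LYP-D3(BJ)/def2-SVP, in electronic energy in the gas phase, lowers the barrier, counted from the separated molecules, by 1.9 kcal/mol. For the reaction as a whole, this level has a -46.2 kcal/mol reaction energy in electronic energy between the separate, relaxed molecules of the two sides at PBE0-D3(BJ)/def2-SVP//B3LYP-D3(BJ)/def2-SVP in the gas phase.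

The remaining level changes the basis set as well. Its single points come to a barrier of 14.3 kcal/mol in electronic energy above the separated molecules at M06-2X/def2-TZVP//B3LYP-D3(BJ)/def2-SVP in the gas phase. The accompanying value for the whole reaction is a -36.8 kcal/mol reaction energy in electronic energy between the separate, relaxed molecules of the two sides at M06-2X/def2-TZVP//B3LYP-D3(BJ)/def2-SVP in the gas phase. Against the geometry's own level, going from B3LYP-D3(BJ)/def2-SVP to M06-2X/def2-TZVP//B3LYP-D3(BJ)/def2-SVP, in electronic energy in the gas phase, raises the barrier, counted from the separated molecules, by 6.3 kcal/mol.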